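The question: along what path does the six-membered ring of `O=[N+]([O-])c1cccc([C@@H:9]2[CH:7]=[CH:8][CH2:3][C:5](=O)[O:6]2)c1` give carbon dioxide and the diene `O=[N+]([O-])c1cccc(/[CH:9]=[CH:7]/[CH:8]=[CH2:3])c1`, and how high is its barrier?

The answer starts from the groups around the reacting atoms. The ring holds six atoms, five carbons and one oxygen. C9 carries one hydrogen and the aryl ring, whose nitro group stands meta to the point of attachment. C9 is also bonded to the ring oxygen O6 and to the alkene carbon C7. C7 is double-bonded to C8, and C8 is joined to the methylene carbon C3. C3 is bonded to C5, the carbonyl carbon of the ring ester, and C5 closes the ring through O6. So the aryl group stands on the carbon between the ring oxygen and the alkene, and the carbonyl group stands next to the methylene carbon.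

Two single bonds of the ring must break: C3-C5 and C9-O6. O6-C5 gains double-bond character, and the carbonyl oxygen stays on C5, so these three atoms leave as carbon dioxide. C3-C8 rises to a double bond, C7-C9 rises to a double bond, and C8-C7 drops to a single bond. Every one of these changes runs between atoms already bonded in the reactant. No hydrogen moves: C3 keeps its two hydrogens and becomes the methylene end of the diene, while C9 keeps the aryl group at the other end. The aryl ring and its nitro group take no part in the list of changes.

The step drawn here, read from left to right, is a retro-hetero-Diels-Alder loss of carbon dioxide from a 3,6-dihydro-2-pyranone to a diene.

Three things stay open. Where on the path does the transition state lie? How high is it? And do the two ring bonds break together or one after the other?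

What follows is electronic energy at B3LYP-D3(BJ)/def2-SVP in the gas phase wherever nothing else is named, with each barrier counted from the minimum at the reactant end of the path, and by bond order is meant the Wiberg bond order in the IAO basis, by charge the IAO charge.

The two bonds to watch on the path are C3-C5 and C9-O6, each with its length and bond order. At 23% of the stretch of the path in which the bonds change the electronic energy at B3LYP-D3(BJ)/def2-SVP in the gas phase is 22.3 kcal/mol above the minimum at the reactant end of the path, with C3-C5 at 1.55 Å (bond order 0.91), C9-O6 at 1.84 Å (0.66).

Now look at the same two bonds at the top of the climb. The transition state comes at 55% of the stretch of the path in which the bonds change, and judged by how far the bond changes have come, the transition state is central. There the molecule shows the following state of its two ring bonds: at 55% of the stretch of the path in which the bonds change the electronic energy at B3LYP-D3(BJ)/def2-SVP in the gas phase is 32.6 kcal/mol above the minimum at the reactant end of the path, with C3-C5 at 1.74 Å (bond order 0.65), C9-O6 at 2.20 Å (0.26). The calculation gives a barrier of 32.6 kcal/mol in electronic energy above the minimum at the reactant end of the path at B3LYP-D3(BJ)/def2-SVP in the gas phase. Beside it stands a barrier of 39.5 kcal/mol in electronic energy above the minimum at the reactant end of the path at ωB97M-V/def2-TZVP//B3LYP-D3(BJ)/def2-SVP in the gas phase.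

What of the sequence of the two ring bonds? Along the path the bonds change in one stage. Within that stage, along the path C9-O6 changes before C3-C5. Where does each bond reach the middle of its change? C9-O6 is half changed at 41% of the stretch of the path in which the bonds change, and C3-C5 is half changed at 64% of that stretch.

Past the transition state, the same two ring bonds remain to be read once more. At 97% of the stretch of the path in which the bonds change the electronic energy at B3LYP-D3(BJ)/def2-SVP in the gas phase is 13.5 kcal/mol above the minimum at the reactant end of the path, with C3-C5 at 2.35 Å (bond order 0.09), C9-O6 at 2.45 Å (0.02). At 97% of that stretch the path is not yet at its end: the energy there lies 18.7 kcal/mol above the minimum at the product end of the path. The whole step shows a reaction energy in electronic energy between the minima at the two ends of the path at B3LYP-D3(BJ)/def2-SVP in the gas phase that comes to -5.2 kcal/mol.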